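Which four atoms make up the ring in which the bonds change at the saddle point of this step? The step as drawn is `C[O:2][CH2:9][CH:7](N)[NH:6]N>>C[O:2][CH:7](N)[CH2:9][NH:6]N`. A carbon-nitrogen bond forms, a carbon-oxygen bond forms, a carbon-nitrogen bond breaks and a carbon-oxygen bond breaks: this step and the other members of its class, steps that start from one molecule, taken from two public data sets and computed anew, share this pattern of bonds. For the class it counts which bonds change and which of them share an atom, nothing else in the molecule; no member has more than 9 non-hydrogen atoms.

What does the reactant carry on its two central carbons? The molecule is an open chain with a methoxy group at one end and a nitrogen-nitrogen unit at the other. C9 is a methylene carbon bonded to C7 and to O2, the oxygen of the methoxy group. C7 bears one hydrogen, an amino group and N6. N6 bears one hydrogen and a terminal amino group.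

Which atoms fill the ring, and what happens along its sides? The four reacting atoms at the saddle point are O2, C9, N6 and C7, and each side of their ring is a bond that changes. C9-O2 breaks, and C7-N6 breaks. C9-N6 forms, and C7-O2 forms. O2 and N6 each exchange one carbon partner for the other.

What is new in the product? C7 now bears O2 with its methyl group, alongside its amino group and one hydrogen, and the methylene carbon C9 now bears N6.

The two barriers told here count from the minimum at the reactant end of the path; in this class one molecule passes through the saddle point; all at B3LYP-D3(BJ)/def2-SVP in the gas phase, the geometries and harmonic frequencies too. No vibration is ever at rest; what all of them keep at absolute zero is the zero-point energy, and its change enters the barrier. This step's barrier goes from 77.4 kcal/mol in electronic energy to 73.3 kcal/mol with zero-point energy: by -4.1 kcal/mol. 104 steps counted for the class: a median correction of -4.0 kcal/mol, four in five between -4.6 kcal/mol and -2.8 kcal/mol; this step's correction lies inside that range. Taking 4.0 kcal/mol off the electronic barrier of each of these steps gave the one with zero-point energy to within 1.2 kcal/mol in at least four cases in five: the margin to keep. Tried on this step: 77.4 kcal/mol with 4.0 kcal/mol taken off comes to 73.4 kcal/mol; the calculation gives 73.3 kcal/mol: 0.1 kcal/mol off, inside the margin. B3LYP-D3(BJ)/def2-SVP puts this step's electronic barrier too low: on the same geometries ωB97M-V/def2-TZVP gives 86.2 kcal/mol.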